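The bonds that have to be made and broken in `C[C:8]([CH3:4])=[CH:2][C-:7](C)[N+:6]#[C:5]c1c(F)c(F)c(F)c(F)c1F>>C[C:8](=[CH2:4])/[CH:2]=[C:7](C)\[N:6]=[CH:5]\c1c(F)c(F)c(F)c(F)c1F` are two: H4-C5 forms and H4-C4 breaks. As drawn, from left to right, this step is a [1,6] shift of hydrogen from a methyl group, cis to the dipole on the far carbon of the vinyl group, to the nitrile carbon of a C-vinyl nitrile ylide, giving a 2-azatriene. The reactant is a neutral molecule drawn with two formal charges, a negative one on C7 and a positive one on N6. N6 stands between C7 and C5 and carries a triple bond to C5. C5 bears no hydrogen in the reactant: its two neighbours are N6 and a carbon of the pentafluorophenyl group, whose ring carries five fluorine atoms. C7 carries a methyl group and is joined to C2, a carbon with one hydrogen and a double bond to C8. C8 carries two methyl groups; C4 is the carbon of one of them, and H4 is one of the three hydrogens on C4. H4 passes from C4 to C5, the two end atoms of the six-atom chain C4, C8, C2, C7, N6, C5. C4 becomes a methylene end, and C4-C8 rises to a double bond. C8-C2 drops to a single bond, and C2-C7 rises to a double bond. N6 carries a double bond to C5 in the product, and C5 bears the former H4 beside the pentafluorophenyl group. The product carries no formal charge, and along its chain three double bonds alternate with two single bonds. The geometries are those optimised in the gas phase, and a solvent model enters by single-point energies on them; the zero of every barrier is the reactant at its lowest located minimum; the barriers told here are electronic energies, all at B3LYP-D3(BJ)/def2-SVP. This step's barrier stands at 10.7 kcal/mol in the gas phase and at 11.6 kcal/mol in a conductor-like polarizable continuum model of acetonitrile: a change of +0.9 kcal/mol. With 166 steps of this class counted, the median of the shifts is +1.2 kcal/mol, and +0.8 kcal/mol to +1.5 kcal/mol is the span of eight in ten; this step is one of the counted; it lies within that span. If a further step of this class is in question, add 1.2 kcal/mol to the value in the gas phase, and the result estimates that step's barrier in the conductor-like model of acetonitrile, in most cases within 0.4 kcal/mol, the farthest that the span runs from its median; the margin tells how well the one medium's barrier can stand in for the other's, nothing on the continuum model's accuracy. Taking this step as the case, 10.7 kcal/mol plus 1.2 kcal/mol is 11.9 kcal/mol; the calculation in the conductor-like model of acetonitrile gives 11.6 kcal/mol; the gap, 0.3 kcal/mol, lies inside the margin; with nothing added the gap would be 0.9 kcal/mol.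

How often such an estimate holds was counted on some computed cases of the class; for further cases it may hold less often.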